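Which bonds change in `C[C@@H:3]1[CH:6]=[C:7](c2ccccn2)[CH2:1][N:9]=[N:8]1>>C/[CH:3]=[CH:6]\[C:7](c1ccccn1)=[CH2:1].[N:9]#[N:8]`, and how high is the barrier to it?

Start with the bonds to be broken: C3-N8 and C1-N9. These are the two carbon-nitrogen single bonds of the six-membered ring, and no pair of atoms that stands apart in the reactant ends up bonded. Everything else is a change of order among bonds that are already there.

Look at `C[C@@H:3]1[CH:6]=[C:7](c2ccccn2)[CH2:1][N:9]=[N:8]1` as drawn. Walking round its six-membered ring, you meet C3, C6, C7, C1, N9 and N8. C3 carries a methyl group and a hydrogen and is a stereocentre. C6 and C7 share the ring's carbon-carbon double bond. C7 also carries a second ring of six atoms, one of them a nitrogen, joined through the carbon next to that nitrogen. C1 is a methylene group, and N9 and N8 share a double bond.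

Now remove the two bonds and see what each part becomes. N8 and N9 are bonded to each other alone: N9-N8 ends as a triple bond, and the pair leaves as `N#N`. The four carbons remain as an open chain running C3, C6, C7, C1. C3-C6 rises to a double bond, C7-C1 rises to a double bond, and C6-C7 drops to a single bond. That chain is the diene `[CH2:1]=[C:7](/[CH:6]=[CH:3]\C)c1ccccn1`, with the second ring still on C7 and the methyl group still on C3. As drawn, the methyl group and C7 stand cis across C3-C6, and C3 is a stereocentre no longer. One molecule has become two, and all six bond changes belong to one step, with one saddle point between the ring and the two products.

No structure was relaxed in a solvent: each number there rests on single points at the gas-phase geometries and is set against the gas phase; energies are electronic, at B3LYP-D3(BJ)/def2-SVP, the barrier counted from the minimum at the reactant end of the path; 0.5 kcal/mol or less counts as about the same.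

The calculation gives this loss of nitrogen a barrier of 13.1 kcal/mol in the gas phase.

In acetonitrile the conductor-like model raises the barrier by 2.2 kcal/mol and SMD raises it by 2.9 kcal/mol.

In toluene the conductor-like model raises the barrier by 1.2 kcal/mol and SMD raises it by 1.6 kcal/mol.

Acetonitrile leaves the barrier 1.0 kcal/mol above where toluene leaves it, both in the conductor-like model.

Charges are IAO charges.

The labelled atoms are the ring atoms as drawn, C3, C6, C7, C1, N9 and N8; at them C3-N8 and C1-N9 break, C3-C6 and C7-C1 rise to double bonds, C6-C7 drops to a single bond and N9-N8 ends as a triple bond.

At the transition state the labelled atoms bear about as much charge, signs aside, as at the reactant end of the path.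

Take 100 steps computed alike whose labelled atoms bear about as much charge, signs aside, at the transition state: acetonitrile in the conductor-like model lowers the barrier in 51 of them, leaves it about the same in 33 and raises it in 16; this step is among the 16 with the higher barrier; in SMD acetonitrile raises this step's barrier.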